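`n1nn(C[C@H]2Oc3c(cc([CH:9]=[O:2])cc3)C2)cc1Cc1ccccc1.c1cccc(N2N=C3N(CCC3)[C:4]2)c1.CO`

How close do C9 and C4 stand at the transition state of this step?

The step as drawn: `n1nn(C[C@H]2Oc3c(cc([CH:9]=[O:2])cc3)C2)cc1Cc1ccccc1.c1cccc(N2N=C3N(CCC3)[C:4]2)c1.CO>>C1n2c(CC1)n[n+](-c1ccccc1)[c:4]2[C@H:9](c1cc2C[C@@H](Cn3nnc(c3)Cc3ccccc3)Oc2cc1)[O-:2].CO`. What happens here is an addition of an N-heterocyclic carbene to an aldehyde, with methanol beside the oxygen.

Note to self, reading the structures. C9 is the aldehyde carbon, double-bonded to O2 and carrying one hydrogen and a benzene ring of the substrate. C4 is the carbene carbon of the phenyltriazolylidene. It sits in a five-membered ring between two nitrogens: one bears the phenyl ring, the other is shared with a second five-membered ring. Methanol appears unchanged on both sides, and no bond to it is drawn. One bond forms, C9-C4, and none breaks. O2-C9 becomes single. The product is drawn with a minus sign on O2 and a plus sign on the nitrogen that bears the phenyl ring.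

Open point for the saddle point: what separates C9 from C4 there? The calculation sets a C9-C4 distance of 2.04 Å at the saddle beside C9-C4 at 1.52 Å at the path's product end.

A note for later: GFN2-xTB gave the Wiberg bond orders. How far has each bond changed at the transition state? The computed structure shows C9-C4 with a bond order of 0.39 in the transition state and O2-C9 with a bond order of 1.56.

How high is the barrier, then? Now the energies: gas-phase electronic energy is meant, measured from the starting minimum; at the start of the path the molecules form one complex. Both energies and geometries are those of OrbMol v2, a neural network potential. The potential stands in for ωB97M-V in def2-TZVPD. A small network taught on like steps at the potential's target DFT level adjusted the electronic energies and left the geometries unchanged. Computed, this step has a 6.4 kcal/mol barrier. A single arrangement and conformer of the partners was followed, and a lower one may exist.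

Where does the step finish? The calculation returns a reaction energy that comes to -5.0 kcal/mol between the two end minima, the products lying together as one complex. Not drawn is a hydrogen bond at all three points, from a hydroxyl hydrogen of the methanol to O2.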